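Start with what you can read off the drawing, the groups at the reacting atoms: `C/[N:6]=[CH:1]/[N-:9][N+:8]#[C:7]c1cccnc1>>C[n:6]1[cH:1][n:9][n:8][c:7]1-c1cccnc1`. The step drawn here, read from left to right, is a ring closure of an N-imidoyl nitrile imine to a 4H-1,2,4-triazole. What sits on N6? You find a methyl group there, and N6 is drawn with a double bond to C1. C1 carries one hydrogen and is joined to N9, which bears the negative formal charge. N9 is bonded to N8, which bears the positive formal charge, and N8 is drawn with a triple bond to C7. And what sits on C7? A pyridine ring, attached through the carbon two atoms along from the ring nitrogen. Which bond has to form? C7-N6 forms, and this new bond gives a five-membered ring of N6, C1, N9, N8 and C7. What becomes of the other bonds? C1-N6 drops to a single bond, N9-C1 rises to a double bond, and C7-N8 is drawn double in the product. The product carries no formal charges, and in its new ring N6 bears the methyl group and C7 the pyridine ring. On geometries from B3LYP-D3(BJ)/def2-SVP throughout: electronic energies in the gas phase, with barriers from the reactant at its lowest located minimum. This step's barrier reads 7.5 kcal/mol at B3LYP/def2-SVP and 5.8 kcal/mol at B3LYP-D3(BJ)/def2-SVP, a move by -1.7 kcal/mol. Over 33 steps of the class, computed alike, that change has a median of -1.4 kcal/mol; its middle eight tenths run from -1.7 kcal/mol to -1.2 kcal/mol: this step lies at the lower edge of that span. Take the barrier at B3LYP/def2-SVP of a next step computed alike and add the median of its class; the barrier at B3LYP-D3(BJ)/def2-SVP should lie within 0.3 kcal/mol of that: in the class itself that held for eight of ten or more of the steps. This step's own barriers, 7.5 kcal/mol at B3LYP/def2-SVP and 5.8 kcal/mol at B3LYP-D3(BJ)/def2-SVP, differ by 1.7 kcal/mol; the sum with the median, 6.1 kcal/mol, is 0.3 kcal/mol off, within the allowance. This step is itself among the 33 steps counted.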